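What barrier belongs to the step `C[Si:4](C)(C)[C:8](c1ccc(C(F)(F)F)cc1)=[O:5]>>C[Si:4](C)(C)[O:5][C:8]c1ccc(C(F)(F)F)cc1`?

In the reactant, C8 is a carbonyl carbon: it carries a double bond to O5, a single bond to Si4 and a single bond to a benzene ring. Si4 carries three methyl groups beside C8, so all four neighbours of silicon are carbon atoms. O5 is bonded to C8 alone. The benzene ring has six carbon atoms. Its trifluoromethyl group stands para to the ring carbon that bears the carbonyl group. The reactant as drawn is neutral.

The step drawn here, read from left to right, is a 1,2-shift of silicon from carbon to oxygen in an acylsilane.

One molecule goes in and one molecule comes out, and the two structures are isomers. Silicon is the atom that changes its partner. Si4-C8 breaks and Si4-O5 forms, so one bond is lost and one is new. C8-O5 drops to a single bond. The new link makes O5 a bridge between Si4 and C8. Si4 now bears three methyl groups and O5. C8 now has two neighbours, O5 and the benzene ring, and carries no hydrogen: as drawn, it is a carbene carbon. The three methyl groups, the benzene ring and the trifluoromethyl group appear unchanged on both sides.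

Geometries from B3LYP-D3(BJ)/def2-SVP; on them electronic energies in the gas phase, barriers from the reactant at its lowest located minimum. -6.6 kcal/mol: by so much this step's barrier moves from B3LYP-D3(BJ)/def2-SVP, 35.8 kcal/mol, to ωB97M-V/def2-TZVP, 29.2 kcal/mol. Among the 43 steps of its class computed alike the median move is -7.1 kcal/mol; between -7.8 kcal/mol and -6.7 kcal/mol lie eight of ten: this step lies over the upper end of that span. A next step of this class computed alike: its barrier at B3LYP-D3(BJ)/def2-SVP plus the class's median, give or take 0.7 kcal/mol, is what to expect at ωB97M-V/def2-TZVP: it held in eight of ten or more of these steps. For this step too the sum came within the allowance: 28.7 kcal/mol, 0.5 kcal/mol from its barrier at ωB97M-V/def2-TZVP; the allowance is the longer of the span's two sides, so a step beyond the span's nearer end can still lie within the allowance; taken as it is, the barrier at B3LYP-D3(BJ)/def2-SVP misses that at ωB97M-V/def2-TZVP by 6.6 kcal/mol; this step is one of the 43 steps counted.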